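`COC(=O)[N:3]=[N+:8]=[N-:9].COC[C:4](C)=[CH2:5]`

The ring of atoms in which the bonds change has five members, N3, N8 and N9 from the azide and C4 and C5 from the alkene: `COC(=O)[N:3]=[N+:8]=[N-:9].COC[C:4](C)=[CH2:5]>>COC[C@@:4]1(C)[N:3](C(=O)OC)[N:8]=[N:9][CH2:5]1`. One partner is methyl azidoformate, a chain of three nitrogens in which N3 is joined to the carbonyl carbon of a methyl ester group, N8 stands in the middle with a formal plus charge, and N9 at the open end has a formal minus charge. The other partner is a small alkene with a double bond between C4 and C5. C5 is a methylene end with two hydrogens. C4 has no hydrogen and carries a methyl group and a methoxymethyl group, whose ether oxygen stands one carbon away from C4. In the reaction, N3-C4 forms at one end of the azide and N9-C5 forms at the other. N3-N8 drops to a single bond, and C4-C5 drops to a single bond. The product has a new neutral ring of five atoms, in which N3 bears three single bonds and C4 bears four, and C5 is a methylene link between C4 and N9.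

A card (a summary in numbers, counted over reactions of one class) of this reaction's class rests on 31 reactions that we have computed ourselves; each is, as drawn, a 1,3-dipolar cycloaddition of an azide to an alkene; these reactions all pair an azide with 1,1-dicyanoethene or a 1,1-disubstituted alkene; the card takes, of each reaction, the path that bonds the substituted carbon of the alkene to the substituted nitrogen of the azide. The level is ωB97M-V/def2-TZVP//B3LYP-D3(BJ)/def2-SVP in the gas phase, the energies are electronic, and a barrier counts from the separated molecules. The card's barriers: median 17.8 kcal/mol; eight in ten from 16.0 kcal/mol to 20.4 kcal/mol. Estimating each member by the median of all the others gives a mean absolute error of 1.3 kcal/mol, and 77% of the members come out within two kcal/mol. Estimated from the other members alone, this reaction's barrier is 17.7 kcal/mol. 17.8 kcal/mol is the barrier from this reaction's own calculation. This barrier lies inside the span in which eight of ten of the card's barriers lie. By 0.1 kcal/mol the estimate is too low: a miss smaller than the card's mean error, 1.3 kcal/mol. At the saddle point, N3-C4 measures 2.17 Å to 2.32 Å in eight of ten of the card's reactions, 2.20 Å by the card's estimate and 2.24 Å in the calculation; N9-C5 measures 1.88 Å to 2.10 Å in eight of ten of the card's reactions, 2.02 Å by the card's estimate and 2.10 Å in the calculation. N3-C4 is the longer of the two forming bonds in the card's estimate and in the calculation alike.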